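In `CO/[CH:1]=[CH:8]/[CH:3]=[CH:6]/C` a methoxy group sits on C1 and a methyl group on C6, the two ends of a chain that runs through C8 and C3. In `C[C:7]#[C:4]C#N` a cyano group sits on C4 and a methyl group on C7, the two carbons of the triple bond. The step as drawn is `CO/[CH:1]=[CH:8]/[CH:3]=[CH:6]/C.C[C:7]#[C:4]C#N>>CO[C@H:1]1[CH:8]=[CH:3][C@@H:6](C)[C:7](C)=[C:4]1C#N`. The step drawn here, read from left to right, is a Diels-Alder reaction with an alkyne as the dienophile. New bonds form at C1-C4 and C6-C7, and a six-membered ring closes. C3-C8 rises to a double bond, while C8-C1 and C6-C3 drop to single bonds. C7-C4 goes from a triple bond to a double bond.

The forecaster reasoned that the methoxy group on C1 made the chain electron-rich and, mistakenly, that the cyano group made C4 the electron-poor end of the alkyne, which is in fact the far carbon, C7. On that premise it judged the pairing of C1 with C4 to be charge-matched, which should ease the barrier, though the match in this orientation really lies between nucleophilic C6 and electrophilic C7. It reasoned as well that a linear alkyne would distort less easily than an alkene, and that the methyl groups on C6 and C7 would push the barrier back up. Turning pi bonds into two new sigma bonds was expected to release a great deal of energy, more so than with an alkene partner. The forecaster thought that the lost conjugation of the methoxy group would pay some of that back, and that eclipsing at the two new stereocentres would do the same.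

What follows is electronic energy at ωB97M-V/def2-TZVP on geometries from B3LYP-D3(BJ)/def2-SVP in the gas phase, with each barrier counted from the separated molecules, wherever nothing else is named. The calculation finds for this step a 21.9 kcal/mol barrier above the separated molecules, in electronic energy at ωB97M-V/def2-TZVP//B3LYP-D3(BJ)/def2-SVP in the gas phase. The blind forecast of 18.0 kcal/mol for the barrier in electronic energy above the separated molecules at ωB97M-V/def2-TZVP//B3LYP-D3(BJ)/def2-SVP in the gas phase lies 3.9 kcal/mol under the calculated value. Zero-point energy enters next, and the step carries a 23.5 kcal/mol barrier above the separated molecules, in electronic energy with zero-point energy at ωB97M-V/def2-TZVP//B3LYP-D3(BJ)/def2-SVP in the gas phase. Enthalpy then gives a 22.6 kcal/mol barrier above the separated molecules, in enthalpy at ωB97M-V/def2-TZVP//B3LYP-D3(BJ)/def2-SVP in the gas phase.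

The free energy of activation is the free-energy difference between the transition state and the separated reactants in a chosen standard state. The harmonic treatment gives a 36.0 kcal/mol barrier above the separated molecules, in free energy (harmonic, 1 atm) at ωB97M-V/def2-TZVP//B3LYP-D3(BJ)/def2-SVP in the gas phase. Low modes after Grimme bring a 36.3 kcal/mol barrier above the separated molecules, in free energy (low modes after Grimme, 1 atm) at ωB97M-V/def2-TZVP//B3LYP-D3(BJ)/def2-SVP in the gas phase. A change of standard state yields a 34.1 kcal/mol barrier above the separated molecules, in free energy (harmonic, 1 M) at ωB97M-V/def2-TZVP//B3LYP-D3(BJ)/def2-SVP in the gas phase. The same change with the Grimme low modes yields a 34.4 kcal/mol barrier above the separated molecules, in free energy (low modes after Grimme, 1 M) at ωB97M-V/def2-TZVP//B3LYP-D3(BJ)/def2-SVP in the gas phase.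

The path ends on a reaction energy that comes to -50.9 kcal/mol between the minima at the two ends of the path, in electronic energy at B3LYP-D3(BJ)/def2-SVP in the gas phase. The step also shows a reaction energy that comes to -55.7 kcal/mol between the minima at the two ends of the path, in electronic energy at ωB97M-V/def2-TZVP//B3LYP-D3(BJ)/def2-SVP in the gas phase. The calculation adds a reaction energy that comes to -57.3 kcal/mol between the separate, relaxed molecules of the two sides, in electronic energy at ωB97M-V/def2-TZVP//B3LYP-D3(BJ)/def2-SVP in the gas phase. The blind forecast of -45.0 kcal/mol for the reaction energy in electronic energy between the separate, relaxed molecules of the two sides at ωB97M-V/def2-TZVP//B3LYP-D3(BJ)/def2-SVP in the gas phase lies 12.3 kcal/mol over the calculated value.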